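The two reacting carbons of `C[c:8]1o[c:1](C)[cH:5][cH:2]1`, C8 and C1, each carry a methyl group and flank the ring oxygen, and C2 and C5 beside them carry hydrogen. In `Clc1ccccc1[CH:4]=[O:7]`, C4 carries a hydrogen and an ortho-chlorophenyl group and is double-bonded to O7. Drawn as one equation, the step is `C[c:8]1o[c:1](C)[cH:5][cH:2]1.Clc1ccccc1[CH:4]=[O:7]>>C[C@:8]12O[C@:1](C)([CH:5]=[CH:2]1)[O:7][C@@H:4]2c1ccccc1Cl`. The step drawn here, read from left to right, is a hetero-Diels-Alder reaction of a diene with a heterodienophile. Two bonds form, C8-C4 and C1-O7. C8-C2 drops to a single bond, C5-C1 drops to a single bond, C4-O7 drops to a single bond, and C2-C5 rises to a double bond. The furan oxygen stays bonded to C8 and C1 in the product, where it forms a bridge. At the transition state the reacting atoms form a ring of six atoms, on an endo path.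

From these structures the forecaster reasoned that giving up the stabilisation of the furan ring would cost energy. The new single bonds should repay that cost only in part, since the consumed carbonyl double bond would itself be very strong. The forecaster assumed that the ortho-chlorophenyl group would make C4 more electrophilic and help the barrier somewhat. The forecaster argued that a carbonyl group with no acid to activate it would be a poor dienophile. A high barrier should therefore result. The forecaster concluded that, despite the lost stabilisation and the consumed carbonyl bond, the product would lie below the separated molecules.

To put a figure on the climb, unless the sentence names something else, read every energy as electronic energy at ωB97M-V/def2-TZVP on geometries from B3LYP-D3(BJ)/def2-SVP in the gas phase and every barrier as measured from the separated molecules. The calculation arrives at a barrier of 19.1 kcal/mol at ωB97M-V/def2-TZVP//B3LYP-D3(BJ)/def2-SVP in the gas phase, in electronic energy, above the separated molecules. The blind forecast of 32.0 kcal/mol for the barrier in electronic energy above the separated molecules at ωB97M-V/def2-TZVP//B3LYP-D3(BJ)/def2-SVP in the gas phase was 12.9 kcal/mol too high.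

That count is one of two. The reactant end of the path is a minimum of its own, the complex of the two partners, and this saddle point has a barrier of 25.6 kcal/mol at ωB97M-V/def2-TZVP//B3LYP-D3(BJ)/def2-SVP in the gas phase, in electronic energy, above the complex of the two partners. Counted from the complex of the two partners the barrier in electronic energy at B3LYP-D3(BJ)/def2-SVP in the gas phase is 8.7 kcal/mol higher than counted from the separated molecules. One caution: in a basis of this size each partner borrows the other's basis functions once the two are close, which lowers the complex and the transition state by a few kcal/mol against the separated molecules (basis-set superposition).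

The next variable is the level of theory, with the geometries held fixed. On the geometries optimised at B3LYP-D3(BJ)/def2-SVP, the saddle point's and those of the minima on both sides, the barrier in electronic energy above the separated molecules in the gas phase comes to 18.6 kcal/mol at B3LYP-D3(BJ)/def2-SVP, 28.6 kcal/mol at B3LYP/6-31G(d), 18.7 kcal/mol at M06-2X/6-311+G(d,p), 20.7 kcal/mol at ωB97X-D/6-311+G(d,p) and 19.1 kcal/mol at ωB97M-V/def2-TZVP. Taken one at a time, set against B3LYP-D3(BJ)/def2-SVP, B3LYP/6-31G(d)//B3LYP-D3(BJ)/def2-SVP raises the barrier, counted from the separated molecules, by 10.0 kcal/mol; both barriers are in electronic energy in the gas phase. Next, set against B3LYP-D3(BJ)/def2-SVP, M06-2X/6-311+G(d,p)//B3LYP-D3(BJ)/def2-SVP moves the barrier, counted from the separated molecules, by 0.1 kcal/mol: the two values count as about the same; both barriers are in electronic energy in the gas phase. Finally, set against B3LYP-D3(BJ)/def2-SVP, ωB97X-D/6-311+G(d,p)//B3LYP-D3(BJ)/def2-SVP raises the barrier, counted from the separated molecules, by 2.1 kcal/mol; both barriers are in electronic energy in the gas phase.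

The continuum media come at the end of the comparison. For the first solvent, the barrier, counted from the separated molecules, moves by 0.6 kcal/mol on the way from the gas phase into a conductor-like polarizable continuum model of acetonitrile, at B3LYP-D3(BJ)/def2-SVP, in electronic energy: the two values count as about the same; the barrier, counted from the separated molecules, moves by 1.0 kcal/mol on the way from the gas phase into the SMD (solvation model based on density) continuum model of acetonitrile, at B3LYP-D3(BJ)/def2-SVP, in electronic energy: the two values count as about the same. For the second, the barrier, counted from the separated molecules, moves by 0.3 kcal/mol on the way from the gas phase into a conductor-like polarizable continuum model of toluene, at B3LYP-D3(BJ)/def2-SVP, in electronic energy: the two values count as about the same; the barrier, counted from the separated molecules, rises by 1.4 kcal/mol on the way from the gas phase into the SMD (solvation model based on density) continuum model of toluene, at B3LYP-D3(BJ)/def2-SVP, in electronic energy.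

What remains is where the step leads. The path ends with a 5.3 kcal/mol reaction energy at ωB97M-V/def2-TZVP//B3LYP-D3(BJ)/def2-SVP in the gas phase, in electronic energy, between the minima at the two ends of the path. It also carries a 13.2 kcal/mol reaction energy at B3LYP-D3(BJ)/def2-SVP in the gas phase, in electronic energy, between the minima at the two ends of the path. The two sides show a -1.2 kcal/mol reaction energy at ωB97M-V/def2-TZVP//B3LYP-D3(BJ)/def2-SVP in the gas phase, in electronic energy, between the separate, relaxed molecules of the two sides. The blind forecast of -4.0 kcal/mol for the reaction energy in electronic energy between the separate, relaxed molecules of the two sides at ωB97M-V/def2-TZVP//B3LYP-D3(BJ)/def2-SVP in the gas phase was 2.8 kcal/mol too low.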